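What sits on the reacting atoms can be read straight off the drawing: `C[C:6]#[N+:4][S-:2].CO[C@@H](C)[CH:5]=[O:1]>>CO[C@@H](C)[C@@H:5]1[S:2][N:4]=[C:6](C)[O:1]1`. As drawn, from left to right, this step is a 1,3-dipolar cycloaddition of a nitrile sulfide to a carbonyl group.

Take the nitrile sulfide, `C[C:6]#[N+:4][S-:2]`. Its chain of heavy atoms runs from a methyl group through C6 and N4 to S2. C6 carries that methyl group and is joined to N4 by a triple bond. N4 bears the formal positive charge and has no group of its own. S2, at the end of the chain, bears the formal negative charge and is bonded to N4 alone.

The carbonyl partner, `CO[C@@H](C)[CH:5]=[O:1]`, is an aldehyde. C5 holds a hydrogen and is double-bonded to O1. Its remaining neighbour is a carbon that carries a methoxy group, a methyl group and a hydrogen. That neighbouring carbon is a stereocentre as drawn, and the methoxy oxygen stands one atom along from C5. O1 has nothing on it apart from C5.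

Now the bonds. Two bonds form. The new bond C6-O1 joins the nitrile carbon to the carbonyl oxygen. The new bond S2-C5 joins the sulfur end of the chain to the carbonyl carbon. No bond is drawn as broken. O1-C5 drops to a single bond. C6-N4 is a triple bond in the nitrile sulfide and a double bond in the product. The nitrogen-sulfur link is drawn single on both sides.

The product, `CO[C@@H](C)[C@H:5]1[O:1][C:6](C)=[N:4][S:2]1`, is a five-membered ring holding one oxygen, one sulfur, one nitrogen and two carbons, and it carries no formal charges. Walking round it from O1, one passes C6, N4, S2 and C5, and then returns to O1. C6 keeps its methyl group. C5 keeps its hydrogen and its side chain, and it is now a stereocentre as well, drawn with one configuration. The carbon with the methoxy group keeps its drawn configuration.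

At B3LYP-D3(BJ)/def2-SVP in the gas phase: electronic energies, counted from the complex of the two partners; a bond's progress is the share made of its change in Wiberg bond order between the path's two ends. The step has a barrier of 8.9 kcal/mol and a reaction energy of -26.7 kcal/mol. At the saddle point C6-O1 measures 2.00 Å (bond order 0.28) and S2-C5 measures 2.53 Å (bond order 0.37). The 60 steps of its class, computed alike, have a median of 32% for how far the two forming bonds have come at the saddle point, and eight of ten lie between 29% and 34%; here it is 33% on the mean: this step lies at the upper edge of that span, within a point of its end. Of these steps the half with a reaction energy of -23.5 kcal/mol or under has its saddle points at a median of 31%, the other half at 32%: within a point of each other: in this class the two halves do not part; this step is of the more downhill half. Three classes, computed alike and ordered by their median reaction energies, each with that median and, behind it, the median of how far the bonds have come at its saddle points: 99 steps of the kind a gas-phase shift of a hydrogen from oxygen to silicon within the Lewis adduct of a silylene with a single water or alcohol molecule, the second half of the insertion into the O-H bond: -55.3 kcal/mol, 60%; this step's own class, 60 steps: -23.5 kcal/mol, 32%; 35 steps of the kind a [2+2] cycloreversion of a cyclobutanone to a ketene and an alkene: +22.7 kcal/mol, 52%. A next step of this step's class has 3 points to allow for around the class's median: eight of ten or more of its steps keep within that. This step's reaction energy is better taken from ωB97M-V/def2-TZVP, which on the same geometries gives -34.8 kcal/mol. At ωB97M-V/def2-TZVP the median reaction energy for this step's class would be about -36 kcal/mol in place of -23.5 kcal/mol.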